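We put the step on the board: `c1cccc(c1)-c1c(C)nnc(N[C@@H]2[N:3](CC)CCC2)c1.C[CH2:8][Br:9]>>[C@@H]1(CCC[N+:3]1(CC)[CH2:8]C)Nc1nnc(c(-c2ccccc2)c1)C.[Br-:9]`. N3 carries an ethyl group and two ring carbons. One of those ring carbons bears a second nitrogen, and that nitrogen links on to an aromatic ring with a phenyl group and a methyl group. The saturated ring of the substrate has five atoms. On the other side, C8 of the bromoethane carries a methyl group and Br9.

Comparing the two sides of the drawing, N3-C8 forms and C8-Br9 breaks. In the product, N3 has four bonds to carbon and a formal positive charge, and Br9 is bromide. The change drawn is a displacement of halide from an alkyl halide by a tertiary amine.

So what do we write down when someone asks how high the barrier is? Which kind of energy do we mean, and from which zero do we count? For our numbers, gas-phase electronic energy is meant, measured from the separated molecules, except where stated. Behind both energies and geometries stands OrbMol v2, a neural network potential. On that footing, the calculation gives the step a 26.0 kcal/mol barrier above the separated molecules, in electronic energy. The barrier comes from a single initial conformer.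

Now let us leave the bare electronic energy and go on to the free energy. What becomes of the number? In the treatment of low modes after Grimme, each vibration's entropy lies between that of a harmonic oscillator and that of a free rotor, the softer vibration lying closer to the rotor, while zero-point energy and enthalpy stay harmonic. On the scale of free energy (low modes treated after Grimme, 1 atm and 298 K), the barrier counted from the separate molecules lies 14.5 kcal/mol higher than in electronic energy. The step then shows a 40.5 kcal/mol barrier above the separated molecules, in free energy.

Next we turn to the zero of the count. The two partners can be taken as separate molecules, or as the one assembly that they form, so what does the second choice give? For the same saddle point, we compute a 30.7 kcal/mol barrier above the partners' complex, in electronic energy. From the complex of both partners the electronic barrier is 4.7 kcal/mol higher than from the isolated molecules. Beside it on our board stands a 33.0 kcal/mol barrier above the partners' complex, in free energy. The potential mimics ωB97M-V in def2-TZVPD.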